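Faced with `c1(N)c2c(n([C@H]3CC[C@@H](CC3)[N:6](CCC[CH2:4][Br:1])[C@H](C(O)=O)C)cc2-c2ccc(Oc3ccccc3)cc2)ncn1>>[C@H]1(n2c3c(c(-c4ccc(cc4)Oc4ccccc4)c2)c(ncn3)N)CC[C@@H](CC1)[N+:6]1([CH2:4]CCC1)[C@H](C(=O)O)C.[Br-:1]`, the forecaster reasoned that the step would turn two neutral centres into a cation and an anion. The step is a displacement of bromide by an amine of the same chain, which closes a ring. N6 carries a chain of four carbons. C4, the terminal carbon of that chain, bears Br1. N6 also carries a cyclohexane ring and the carbon that bears the carboxylic acid. N6-C4 forms and C4-Br1 breaks. The product holds a new five-membered ring with a positive charge, beside a bromide anion.

The forecaster expected the gas phase to make this separation of charge expensive. It reasoned that nothing outside the molecule would stabilise the leaving bromide. Other features should reduce the cost. The forecaster thought that a five-membered ring would be easy to close. It assumed that the short chain would force a slightly bent approach. A primary carbon should be open to attack, and bromide should leave well. The large framework should spread the developing charge. The forecaster thought the acid hydroxyl group might reach the departing bromide and help it. N6 would have to become quaternary between two branched substituents, and the forecaster expected that to cost energy. Contacts inside the reactant might also have to be given up. The forecaster weighed these points and guessed a value for the barrier. It expected the carbon-bromine bond to be strongly stretched at the saddle point. It expected N6-C4 to be fairly short there, though the surroundings of N6 should keep it somewhat long.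

Now for the calculation. A neural network potential named OrbMol v2 provided both geometries and energies. On the energies, gas-phase electronic energy is meant, counted from the reactant-side minimum. This step has a barrier of 26.1 kcal/mol. The blind forecast of 23.0 kcal/mol for the barrier was 3.1 kcal/mol too low. The energy balance of the step is a reaction energy of 1.9 kcal/mol, between the minima at either end, where the products remain together as an ion pair. The barrier comes from a single starting conformer.

How far have the two bonds changed at the saddle point? GFN2-xTB yielded the Wiberg bond orders. The transition state has N6-C4 with a bond order of 0.35 at the saddle and C4-Br1 with a bond order of 0.52.

Distances come next. The product has N6-C4 of length 1.53 Å at the product end, and the saddle point has an N6-C4 separation of 2.03 Å at the saddle point. The forecast of 2.08 Å for N6-C4 lay 0.05 Å too long. The reactant has C4-Br1 at 1.96 Å at the start of the path, and the saddle point has C4-Br1 of length 2.54 Å at the saddle. The forecast of 2.58 Å for C4-Br1 lay 0.04 Å too long. The potential was trained to match ωB97M-V/def2-TZVPD. The uphill reaction energy belongs to the gas phase. A polar solvent stabilises the ammonium and bromide ions, and there such a ring closure runs downhill.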